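The bonds to be made in `C[C:8](=[O:4])[C:6](C(F)(F)F)=[C:5]=[O:1].C[C:9]#[CH:7]>>C[c:8]1[o:4][cH:7][c:9](C)[c:5](=[O:1])[c:6]1C(F)(F)F` are O4-C7 and C5-C9. As drawn, from left to right, this step is a [4+2] cycloaddition of an alpha-oxoketene with an alkyne to a 4H-pyran-4-one. The alpha-oxoketene `C[C:8](=[O:4])[C:6](=[C:5]=[O:1])C(F)(F)F` has C5 between C6 and O1, double-bonded to each. C6 carries a trifluoromethyl group and is singly bonded to C8, the carbon of an acetyl group, which holds O4 as its carbonyl oxygen and also bears a methyl group. The alkyne `[CH:7]#[C:9]C` has its triple bond between C7, which bears hydrogen, and C9, which bears a methyl group. The O4-C7 bond joins the carbonyl oxygen to the hydrogen-bearing alkyne carbon, and the C5-C9 bond joins the central ketene carbon to the methyl-bearing alkyne carbon. C8-C6 rises to a double bond, O4-C8 drops to a single bond, C6-C5 drops to a single bond, and C7-C9 becomes a double bond. The atoms O4, C7, C9, C5, C6 and C8 make up the six-membered ring of the product `C[c:8]1[o:4][cH:7][c:9](C)[c:5](=[O:1])[c:6]1C(F)(F)F`, where C5 is the ring carbonyl carbon. Each barrier stands above the separated molecules; the structures are the gas-phase ones throughout, and a solvent model is laid on them in single-point calculations; one level serves throughout, B3LYP-D3(BJ)/def2-SVP, and the energies are electronic. From the gas phase to a conductor-like polarizable continuum model of toluene this step's barrier goes from 16.4 kcal/mol to 17.6 kcal/mol; that makes a shift of +1.2 kcal/mol. With 277 steps of this class counted, the median of the shifts is +1.4 kcal/mol, and +0.8 kcal/mol to +1.8 kcal/mol is the span of eight in ten; this step, itself counted, lies within that span. Should a further step of the class come up, the barrier in the conductor-like model of toluene is estimated as the one in the gas phase plus 1.4 kcal/mol, the margin being 0.6 kcal/mol, the span's greatest distance from the median; the margin is on the shift alone, not on how true the continuum model is. For the step at hand, 16.4 kcal/mol plus 1.4 kcal/mol gives 17.8 kcal/mol, beside 17.6 kcal/mol computed in the conductor-like model of toluene, so that 0.2 kcal/mol lies between the two, inside the margin; had nothing been added, 1.2 kcal/mol would lie between the two. B3LYP-D3(BJ)/def2-SVP puts this step's gas-phase barrier too low: on the same geometries ωB97M-V/def2-TZVP gives 23.8 kcal/mol.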